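`C/[N:1]=[N+:9](\C)[N-:3]C(=O)C(F)(F)F.C1CC1[CH:4]=[CH2:2]`

The three nitrogen atoms of the azimine form a chain, N1, N9, N3. N1 carries a methyl group and is drawn with a double bond to N9. N9 carries a methyl group of its own and the formal positive charge. N3 carries the formal negative charge and a trifluoroacetyl group, attached through its carbonyl carbon. The alkene has two different ends: C4 bears a cyclopropyl group and one hydrogen, and C2 is a methylene end with two hydrogens. The reaction as drawn is `C/[N:1]=[N+:9](\C)[N-:3]C(=O)C(F)(F)F.C1CC1[CH:4]=[CH2:2]>>C[N:1]1[N:9](C)[N:3](C(=O)C(F)(F)F)[C@@H:4](C2CC2)[CH2:2]1`. As drawn, from left to right, this step is a 1,3-dipolar cycloaddition of an azimine to an alkene.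

Two bonds form, N1-C2 and N3-C4. The C2-C4 double bond drops to a single bond, and N1-N9 drops to a single bond. The new ring has five members, three nitrogen atoms and two carbon atoms. In the product as drawn no atom carries a formal charge, and C4 is a stereocentre. The methyl groups, the trifluoroacetyl group and the cyclopropyl group stay on the atoms that carry them in the reactants, and the three-membered ring of the cyclopropyl group stays closed.

The calculation locates a transition state of exo shape, with the cyclopropyl group as the reference group on the alkene. The path can now be followed from the reactant end. Barriers are counted from the complex of the two partners; unless something else is named they are given in electronic energy, in the gas phase, at B3LYP-D3(BJ)/def2-SVP. The charges are IAO charges and the bond orders are of Wiberg's kind, in the IAO basis. The path has a single stage. The distances to follow are N1-C2 and N3-C4. 3% into the stretch of the path in which the bonds change, the electronic energy at B3LYP-D3(BJ)/def2-SVP in the gas phase stands at 3.9 kcal/mol above the complex of the two partners; N1-C2 is 2.67 Å long (bond order 0.06), N3-C4 is 2.68 Å long (0.05). Where does the transition state lie? The transition state lies at 49% of the stretch of the path in which the bonds change. Judged by how far the bond changes have come, the transition state is early. How high is the barrier? The step has a barrier of 11.7 kcal/mol in electronic energy above the complex of the two partners at B3LYP-D3(BJ)/def2-SVP in the gas phase. Beside it stands a barrier of 16.9 kcal/mol in electronic energy above the complex of the two partners at ωB97M-V/def2-TZVP//B3LYP-D3(BJ)/def2-SVP in the gas phase. The atoms to look at are N1, C2, N3 and C4. 50% into the stretch of the path in which the bonds change, the electronic energy at B3LYP-D3(BJ)/def2-SVP in the gas phase stands at 11.7 kcal/mol above the complex of the two partners; N1-C2 is 1.98 Å long (bond order 0.48), N3-C4 is 2.26 Å long (0.29). At 50% of that stretch the path is not yet at its end: the energy there lies 39.8 kcal/mol above the minimum at the product end of the path. The calculation finds a reaction energy of -28.1 kcal/mol in electronic energy between the minima at the two ends of the path at B3LYP-D3(BJ)/def2-SVP in the gas phase.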